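In `C[C@@:8](N)([CH:7]=O)[C@@H:3](C)[OH:1]` the carbon C8 carries a methyl group, an amino group and the formyl carbon C7. Its neighbour C3 carries a methyl group, a hydrogen and the hydroxyl oxygen O1. The products are `C/[C:8](N)=[CH:3]/C` and `O=[CH:7][OH:1]`. The oxygen O1 ends up on the formyl carbon, and the two carbons that held these groups are left joined to each other alone. Read from the drawn structures, C7-O1 forms, C8-C7 breaks, C3-O1 breaks, and C8-C3 rises to a double bond. The four atoms O1, C7, C8 and C3 are linked one to the next, and at the saddle point the reacting atoms form a ring of four atoms. The hydrogen on O1 stays on O1 throughout, so that the fragment which leaves is formic acid, and the amino group stays on C8 of the new alkene.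

The structures of the saddle point and of the minima on both sides come from one optimisation, and every other level is applied to those structures as they stand. How high is the barrier of such an exchange within four atoms, and how does the number differ from one level to another? One convention comes before any energy: the level is B3LYP-D3(BJ)/def2-SVP in the gas phase and the energies are given in electronic energy, unless something else is named; a barrier is counted from the minimum at the reactant end of the path. For the climb to the saddle point, keeping the structures of the saddle point and of the minima on both sides as B3LYP-D3(BJ)/def2-SVP gave them, the barrier in electronic energy above the minimum at the reactant end of the path in the gas phase is 56.2 kcal/mol at B3LYP-D3(BJ)/def2-SVP, 55.8 kcal/mol at B3LYP/def2-SVP, 61.7 kcal/mol at M06-2X/def2-TZVP and 59.4 kcal/mol at ωB97M-V/def2-TZVP. The levels are then taken one by one against the level of the geometry, beginning with the same level stripped of its correction term. Set against B3LYP-D3(BJ)/def2-SVP, B3LYP/def2-SVP//B3LYP-D3(BJ)/def2-SVP moves the barrier, counted from the minimum at the reactant end of the path, by 0.4 kcal/mol, which counts as about the same, both in electronic energy in the gas phase. Next comes a level with another basis set. Set against B3LYP-D3(BJ)/def2-SVP, M06-2X/def2-TZVP//B3LYP-D3(BJ)/def2-SVP raises the barrier, counted from the minimum at the reactant end of the path, by 5.5 kcal/mol, both in electronic energy in the gas phase. One level of the set remains. Set against B3LYP-D3(BJ)/def2-SVP, ωB97M-V/def2-TZVP//B3LYP-D3(BJ)/def2-SVP raises the barrier, counted from the minimum at the reactant end of the path, by 3.2 kcal/mol, both in electronic energy in the gas phase. What lies at the other end of the path, where alkene and acid have separated? At the level of the geometry the calculation gives a reaction energy in electronic energy between the minima at the two ends of the path at B3LYP-D3(BJ)/def2-SVP in the gas phase that comes to -3.8 kcal/mol. The single points on the same structures yield a reaction energy in electronic energy between the minima at the two ends of the path at B3LYP/def2-SVP//B3LYP-D3(BJ)/def2-SVP in the gas phase that comes to -5.6 kcal/mol. Then there is a reaction energy in electronic energy between the minima at the two ends of the path at M06-2X/def2-TZVP//B3LYP-D3(BJ)/def2-SVP in the gas phase that comes to -1.9 kcal/mol. The remaining level has a reaction energy in electronic energy between the minima at the two ends of the path at ωB97M-V/def2-TZVP//B3LYP-D3(BJ)/def2-SVP in the gas phase that comes to -1.1 kcal/mol.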